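`Fc1ccc([C:3]#[N+:7][CH2-:4])cc1.C[C:2]#[C:1]CC#N>>C[C:2]1=[C:1](CC#N)[CH2:4][N:7]=[C:3]1c1ccc(F)cc1`

`Fc1ccc([C:3]#[N+:7][CH2-:4])cc1.C[C:2]#[C:1]c1ccco1>>C[C:2]1=[C:1](c2ccco2)[CH2:4][N:7]=[C:3]1c1ccc(F)cc1`

As drawn, from left to right, either reaction is a 1,3-dipolar cycloaddition of a nitrile ylide to an alkyne.

Both the cyanomethyl member and the 2-furyl member start from the same nitrile ylide. In this molecule C3 is triply bonded to N7 and carries a para-fluorophenyl ring, while N7, with a formal positive charge, is singly bonded to C4, a methylene end with a formal negative charge. The alkyne partner also has a part in common: a methyl group on C2, at one end of the triple bond C2-C1.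

In both reactions two bonds form: C3-C2 and C4-C1. No bond breaks outright as drawn. C2-C1, a triple bond in the alkyne, is a double bond in the product, and the carbon-nitrogen triple bond of the ylide is a double bond there as well.

The one group that is changed sits on C1, an atom that gains a bond. In the cyanomethyl member, C1 bears a methylene group carrying a cyano group; in the 2-furyl member, it bears a furan ring, joined through the ring carbon next to the oxygen.

Each product is a five-membered ring of four carbons and one nitrogen. Around this ring run C4, N7, C3, C2 and C1, with C4 as the ring's methylene group, the para-fluorophenyl ring on C3, the methyl group on C2 and the changed group on C1.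

The two barriers have the same kind of zero: the separated molecules; no lower barrier is named where the two lie within 1.0 kcal/mol; both media use one set of geometries, optimised in the gas phase; every barrier below is an electronic energy at B3LYP-D3(BJ)/def2-SVP.

The cyanomethyl member's barrier stands at 6.6 kcal/mol and the 2-furyl member's at 5.5 kcal/mol in the gas phase: the 2-furyl member has the lower barrier, by 1.1 kcal/mol.

For the cyanomethyl member the barrier in a conductor-like polarizable continuum model of toluene is 7.3 kcal/mol, for the 2-furyl member it is 6.5 kcal/mol, a gap of 0.8 kcal/mol: too close to call.

The cyanomethyl member's barrier moves by +0.7 kcal/mol from the gas phase to the conductor-like model of toluene, the 2-furyl member's by +1.0 kcal/mol: the gap (the 2-furyl member's barrier less the cyanomethyl member's) goes from -1.1 kcal/mol to -0.8 kcal/mol and so moves by 0.3 kcal/mol.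

Taking the counted pairs of the class together, 260 pairs of 262 reactions, 1.0 kcal/mol is the median size of a barrier's move and 0.2 kcal/mol that of a gap's; eight of ten gaps move by 0.4 kcal/mol or less; of the 177 pairs with a called gap in the gas phase the order is the same in the conductor-like model of toluene for 168, the other way round for none and too close to call for 9; the class's count takes in this pair too.

Should a further pair of this class come up, the gap in the gas phase carries over to the conductor-like model of toluene as it is, within 0.4 kcal/mol in eight cases of ten; a single barrier is another matter: its median move, 1.0 kcal/mol, is at least twice the gap's, 0.2 kcal/mol; what is counted is what the change of medium does to a pair's gap, not the error of the continuum model.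

This pair's gap moves by 0.3 kcal/mol, within the allowance of 0.4 kcal/mol; the order of the two is called in the gas phase and too close to call in the conductor-like model of toluene.

How often such an estimate holds was counted on some computed cases of the class; for further cases it may hold less often.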